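The two reactions under discussion share one partner, `c1ccc([N-:4][N+:5]#[CH:3])cc1`, in which C3 carries a hydrogen and is joined to N5, while N4 carries the phenyl ring. The formyl member pairs it with the alkene `O=C[CH:8]=[CH2:1]`, and the methyl member with the alkene `C[CH:8]=[CH2:1]`. The formyl reaction as drawn is `c1ccc([N-:4][N+:5]#[CH:3])cc1.O=C[CH:8]=[CH2:1]>>O=C[C@H:8]1[CH:3]=[N:5][N:4](c2ccccc2)[CH2:1]1`. In both alkenes C1 is the methylene end, and C8 carries the group that varies. Two bonds form, C3-C8 and N4-C1, and C3, N5, N4, C1 and C8 make up a ring of five atoms in the drawn product. The one change sits directly on a reacting atom: C8 gains a bond and carries either the formyl or the methyl group.

From the structures alone, the forecaster reasoned that the partner with the phenyl ring would act as the nucleophile and would pair best with an electron-poor alkene. It expected the formyl group, conjugated with the double bond, to lower the empty orbital of the alkene and to shrink the controlling energy gap. The forecaster argued that the methyl group would raise both alkene orbitals and widen that gap. It concluded that the formyl member should have the lower barrier, and it guessed a definite figure for the difference.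

The setting, unless another is named: electronic energy, ωB97M-V/def2-TZVP//B3LYP-D3(BJ)/def2-SVP, the gas phase, with a barrier measured from the separated molecules. On the direction of the effect, the blind forecast that the formyl member would have the lower barrier holds: the barrier in electronic energy above the separated molecules at ωB97M-V/def2-TZVP//B3LYP-D3(BJ)/def2-SVP in the gas phase for the methyl member, 8.2 kcal/mol, is higher than that for the formyl member, 3.1 kcal/mol. The blind forecast of 7.0 kcal/mol for the gap by which the formyl member would lie below the other, both barriers taken in electronic energy above the separated molecules at ωB97M-V/def2-TZVP//B3LYP-D3(BJ)/def2-SVP in the gas phase, came out 1.9 kcal/mol too large, which counts as a hit. In the calculation, the barrier in electronic energy above the separated molecules at ωB97M-V/def2-TZVP//B3LYP-D3(BJ)/def2-SVP in the gas phase of the formyl member lies 5.1 kcal/mol below that of the methyl member.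

The saddle point of each member remains to be examined. The bond orders are of Wiberg's kind, in the IAO basis and the charges are IAO charges, at B3LYP-D3(BJ)/def2-SVP. The transition state is early in both members. The varied group stands on C8. The bond to ask about next is C3-C8, the one that C8 gains. C3-C8 at the transition state of the methyl member, 2.30 Å, is shorter than that bond at the transition state of the formyl member, 2.35 Å. The other new bond joins N4 to the methylene end C1. N4-C1 at the transition state of the methyl member, 2.47 Å, is longer than that bond at the transition state of the formyl member, 2.33 Å. At the transition state of the formyl member, N4-C1 and C3-C8 are about equally far along.

The charges come next, beginning with the alkene carbon that bears the group. The charge on C8 at the transition state of the formyl member, -0.20 e, is more negative than that at the transition state of the methyl member, -0.13 e, and the charge on C1 at the transition state of the formyl member, -0.24 e, is more positive than that at the transition state of the methyl member, -0.28 e. In the shared partner, the atoms that take up the new bonds are C3 and N4. The charge on C3 at the transition state of the formyl member, -0.10 e, is more positive than that at the transition state of the methyl member, -0.13 e. The charge on N4 at the transition state of the methyl member, -0.19 e, and that at the transition state of the formyl member, -0.18 e, are about the same.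

The step ends in the drawn product. At that end, the reaction energy in electronic energy between the separate, relaxed molecules of the two sides at ωB97M-V/def2-TZVP//B3LYP-D3(BJ)/def2-SVP in the gas phase for the methyl member, -67.8 kcal/mol, is lower than that for the formyl member, -65.1 kcal/mol. For the barriers once more, the barrier in electronic energy above the separated molecules at B3LYP-D3(BJ)/def2-SVP in the gas phase for the methyl member, 4.6 kcal/mol, is higher than that for the formyl member, 0.2 kcal/mol.

Which distance at the transition state goes with the barrier in this pair?

In this pair the lower barrier in electronic energy above the separated molecules at ωB97M-V/def2-TZVP//B3LYP-D3(BJ)/def2-SVP in the gas phase goes with the shorter N4-C1 distance at the transition state.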